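A chlorine, a carbonyl oxygen and an oxazole ring sit on or next to the reacting atoms of `O=[C:9]1[CH:7]=[C:3](c2ncco2)[C@H:5]1Cl>>O=[C:9]=[CH:7]/[C:3](c1ncco1)=[CH:5]\Cl`. C5 bears the chlorine and one hydrogen, and C9 bears the carbonyl oxygen. C3 bears the oxazole ring, joined through the ring carbon that lies between its nitrogen and its oxygen, and C7 bears one hydrogen.

The step drawn here, read from left to right, is an electrocyclic ring opening of a cyclobutenone to a vinylketene.

What does the reactant look like as a whole? The reactant `O=[C:9]1[CH:7]=[C:3](c2ncco2)[C@H:5]1Cl` contains a four-membered carbocycle holding one carbonyl group and one carbon-carbon double bond. Its atoms run in the order C9, C7, C3, C5, and C5 closes the ring onto C9. The double bond is C7-C3. C5 is the one saturated member of the ring, drawn with a defined configuration. The chlorine therefore stands on the carbon next to the carbonyl carbon, and the oxazole ring stands on the ring atom opposite C9.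

Which bonds change? One bond breaks: C9-C5 breaks, and the ring opens there. C7-C3 drops to a single bond. C9-C7 rises to a double bond, and C3-C5 rises to a double bond. No bond forms between atoms that were unbonded in the reactant, and no bond of the oxazole ring stands among those that change.

What is new in the product? The open chain `O=[C:9]=[CH:7]/[C:3](=[CH:5]\Cl)c1ncco1` holds a ketene unit, with C9 double-bonded to its oxygen and to C7. It also holds a new alkene whose end, C5, now bears the chlorine and one hydrogen, with the geometry of that double bond defined as drawn.

Geometries from B3LYP-D3(BJ)/def2-SVP; on them electronic energies in the gas phase, barriers from the reactant at its lowest located minimum.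

This step's barrier is 31.4 kcal/mol at B3LYP-D3(BJ)/def2-SVP and 30.0 kcal/mol at B3LYP-D3(BJ)/def2-TZVP: it moves by -1.4 kcal/mol.

For that change the class's median is -1.3 kcal/mol over 578 steps computed alike; eight of ten lie between -2.1 kcal/mol and -0.7 kcal/mol; this step lies inside that span.

Add the class's median to a barrier at B3LYP-D3(BJ)/def2-SVP: in eight of ten or more of these steps the sum lay within 0.8 kcal/mol of the barrier at B3LYP-D3(BJ)/def2-TZVP; on a next step of the class allow for as much.

Tried on this step: 30.1 kcal/mol expected, 30.0 kcal/mol found at B3LYP-D3(BJ)/def2-TZVP: off by 0.1 kcal/mol, inside the allowance.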